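A: Start with the groups around the reacting atoms in `CC[C:6](=[O:2])/[C:9](c1ncco1)=[C:1](/C)[O:4][C:7](C)=O>>CC/[C:6]([O:2][C:7](C)=O)=[C:9](\c1ncco1)[C:1](C)=[O:4]`. C6 carries an ethyl group and the carbonyl oxygen O2. C1 carries a methyl group and O4, and O4 is tied to the acetyl carbon C7.

B: And the carbon between C6 and C1?

A: That is C9. It carries a five-membered oxazole ring through the ring carbon that stands between the ring nitrogen and the ring oxygen, and it is joined to C1 by the double bond of the reactant.

B: How do C6 and O4 stand across that double bond?

A: On the same side: as drawn, C6 and O4 are cis, and the methyl group on C1 stands opposite C6. The chain O2, C6, C9, C1, O4 joins the two oxygens through three carbons, with C7 bonded at the O4 end.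

B: So what becomes of C7?

A: It passes from O4 to O2. O2-C7 forms and O4-C7 breaks, and C7 keeps its methyl group and its own carbonyl oxygen on both sides of the arrow.

B: Which bonds of the chain answer to that?

A: C6-C9 rises to a double bond and C1-O4 rises to a double bond. O2-C6 drops to a single bond and C9-C1 drops to a single bond. No bond of the oxazole ring changes.

B: What does the product look like?

A: C6 holds the ethyl group and the acetate through O2, and C1 is a ketone carbon with its methyl group and O4. C9 bears the oxazole ring on the C6-C9 double bond, and O2 and C1 stand cis across it. Reactant and product are isomers, with O2 and O4 trading places as ketone oxygen and ester oxygen.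

B: How high is the barrier for this passage?

A: Energies are electronic, at B3LYP-D3(BJ)/def2-SVP; the barrier is counted from the minimum at the reactant end of the path; each number in a solvent rests on single points at the gas-phase geometries and is set against the gas phase; 0.5 kcal/mol or less counts as about the same. The passage of C7 from O4 to O2 has a barrier of 10.2 kcal/mol in the gas phase.

B: For acetonitrile, the conductor-like model raises the barrier by 0.5 kcal/mol; SMD lowers it by 0.1 kcal/mol: both count as about the same as in the gas phase. For toluene, the conductor-like model raises the barrier by 0.2 kcal/mol; SMD lowers it by 0.3 kcal/mol: both count as about the same as in the gas phase.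

A: Acetonitrile and toluene leave the barrier about where the other does, 0.3 kcal/mol apart, both in the conductor-like model.

B: Charges are IAO charges.

A: The labelled atoms are the carbonyl oxygen O2, the ester oxygen O4, the acetyl carbon C7 and the chain carbons C6, C9 and C1: O2-C7 forms, O4-C7 breaks, C6-C9 and C1-O4 rise to double bonds, and O2-C6 and C9-C1 drop to single bonds. At the transition state the labelled atoms bear 0.13 e more charge, signs aside, than at the reactant end of the path. In every 100 steps computed alike whose labelled atoms bear over 0.10 e more charge, signs aside, at the transition state, acetonitrile in the conductor-like model lowers the barrier in 62, raises it in 17 and leaves it about the same in 21: this step belongs to the 21 with about the same barrier; in SMD acetonitrile leaves this step's barrier about the same.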